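Exam question: for the step `c1coc([N+:8]([BH3-:7])=[CH2:4])c1>>c1coc([N:8]([BH2:7])[CH3:4])c1`, which bonds change, what does the transition state look like, and how high is the barrier?

H7-C4 forms and B7-H7 breaks: the hydrogen H7 leaves boron B7 and ends up on carbon C4. The step drawn here, read from left to right, is a hydride shift from boron to carbon in the Lewis adduct of a borane and an imine. The step starts from the Lewis adduct of the borane and the imine, and the B-N bond stays; the saddle point and the path are computed here for that adduct alone, in the gas phase.

In the reactant `[BH3-:7][N+:8](=[CH2:4])c1ccco1`, N8 carries three substituents: B7 with its three hydrogens, the methylene end C4 through a double bond, and a five-membered ring holding one oxygen, attached at the ring carbon next to that oxygen. N8 bears a formal positive charge and B7 a formal negative one. In the product `[BH2:7][N:8]([CH3:4])c1ccco1`, C4 is a methyl carbon, B7 keeps two hydrogens, and both formal charges are gone. C4-N8 drops to a single bond. H7 thus travels between two atoms that are both bonded to N8.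

How long are the two reacting bonds at the saddle point? How far has each changed there, what happens around N8, and where on the path does that point lie?

The optimised saddle point has lengths of 2.07 Å for H7-C4 and 1.24 Å for B7-H7 at the transition state. The bond that breaks starts from B7-H7 measuring 1.22 Å at the reactant end of the path, and the bond that forms ends with H7-C4 measuring 1.10 Å at the product end of the path. Charges are IAO charges and bond orders are Wiberg bond orders in the IAO basis, at B3LYP-D3(BJ)/def2-SVP. In terms of bond order, the saddle point has H7-C4 with a bond order of 0.06 at the transition state and B7-H7 with a bond order of 0.85. H7-C4 stands at 3% of its change in bond order, and B7-H7 stands at 11% of its change in bond order. On average the two forming and breaking bonds stand at 7% of their change in bond order, with a synchronicity of 0.45 at the transition state. Around N8, the calculation has C4-N8 with a bond order of 1.52 at the transition state and B7-N8 with a bond order of 0.49.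

How do the charges on the three reacting atoms stand on the way to that point? B7 carries a charge of -0.35 e on B7 at the reactant end of the path and then a charge of -0.24 e on B7 at the transition state. H7 has a charge of -0.03 e on H7 at the reactant end of the path and then a charge of 0.01 e on H7 at the transition state. C4 has a charge of -0.09 e on C4 at the reactant end of the path and then a charge of -0.02 e on C4 at the transition state. As for the place on the path, the transition state is early, and the path has a single stage.

How high is the barrier? Here the level is ωB97M-V/def2-TZVP//B3LYP-D3(BJ)/def2-SVP in the gas phase, energies are told in electronic energy and a barrier is measured from the minimum at the reactant end of the path, save where something else is named. As for the height, one set of structures, the saddle point and the minima on both sides as optimised at B3LYP-D3(BJ)/def2-SVP, gives a barrier in electronic energy above the minimum at the reactant end of the path in the gas phase of 28.4 kcal/mol at B3LYP-D3(BJ)/def2-SVP, 27.6 kcal/mol at B3LYP/6-31G(d), 26.6 kcal/mol at M06-2X/6-311+G(d,p), 27.2 kcal/mol at ωB97X-D/def2-TZVP and 26.5 kcal/mol at ωB97M-V/def2-TZVP. Does a continuum medium change that height? At B3LYP-D3(BJ)/def2-SVP, in electronic energy, the SMD (solvation model based on density) continuum model of acetonitrile in place of the gas phase raises the barrier, counted from the reactant at its lowest located minimum, by 3.4 kcal/mol. At B3LYP-D3(BJ)/def2-SVP, in electronic energy, the SMD (solvation model based on density) continuum model of toluene in place of the gas phase raises the barrier, counted from the reactant at its lowest located minimum, by 1.9 kcal/mol. Where does the step end? The step closes with a reaction energy of -32.1 kcal/mol in electronic energy between the minima at the two ends of the path at ωB97M-V/def2-TZVP//B3LYP-D3(BJ)/def2-SVP in the gas phase.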